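`FC(F)(F)[C:7]#[N+:6][O-:3].CCS(=O)(=O)[C:2]#[N:5]>>CCS(=O)(=O)[c:2]1[o:3][n:6][c:7](C(F)(F)F)[n:5]1`

`C=C[C:7]#[N+:6][O-:3].CCS(=O)(=O)[C:2]#[N:5]>>C=C[c:7]1[n:6][o:3][c:2](S(=O)(=O)CC)[n:5]1`

One class holds both reactions shown: taken from left to right as drawn, either one is a 1,3-dipolar cycloaddition of a nitrile oxide to a cyano group.

Both the trifluoromethyl member and the vinyl member use the same cyano compound, with an ethylsulfonyl group on C2 of the C2-N5 triple bond. The other molecule on the left-hand side is in each case a nitrile oxide, with C7 triple-bonded to N6 and N6 bonded to O3. N6 carries a formal plus charge there and O3 a formal minus charge. On the right-hand side of each reaction stands one molecule, built on a ring of five atoms: C2, O3, N6, C7 and N5. Two bonds form: C7-N5 joins the carbon of the nitrile oxide to the nitrogen of the cyano group, and O3-C2 joins the oxygen of the nitrile oxide to the carbon of the cyano group. The triple bonds C7-N6 and N5-C2 of the left-hand side are gone, and each of these atom pairs is now a ring bond. The formal charges on N6 and O3 are gone as well. The one group that is changed is a trifluoromethyl group in the trifluoromethyl member and a vinyl group in the vinyl member. On both sides of each reaction it is bonded directly to C7, an atom whose bonds change. On the right-hand side, C7 is the ring carbon between N5 and N6.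

Right-hand side less left-hand side, taken between the separate, relaxed molecules of the two sides: that is either member's reaction energy; the level B3LYP-D3(BJ)/def2-SVP and the gas phase are common to the four reaction energies; which member has the lower, that is the more negative, reaction energy is said only for differences above 1.0 kcal/mol; the four numbers rest on the structures optimised at B3LYP-D3(BJ)/def2-SVP, on which the harmonic frequencies are computed at the same level; in the zero-point-corrected energy each molecule's electronic energy is raised by the zero-point energy of its harmonic vibrations.

Taken in electronic energy, the reaction energy is -59.8 kcal/mol in the trifluoromethyl member's case and -58.7 kcal/mol in the vinyl member's; the difference comes to 1.1 kcal/mol, and the lower value belongs to the trifluoromethyl member.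

For the reaction energy in the zero-point-corrected energy the calculation returns -56.0 kcal/mol for the trifluoromethyl member and -54.4 kcal/mol for the vinyl member; the trifluoromethyl member's reaction energy is the lower of the two, by 1.6 kcal/mol.

Run the vinyl member's reaction forwards and the trifluoromethyl member's backwards, on paper: the energy of that exchange is the vinyl member's reaction energy less the trifluoromethyl member's.

The trifluoromethyl member's reaction energy shifts by +3.8 kcal/mol between electronic energy and the zero-point-corrected energy; the vinyl member's shifts by +4.3 kcal/mol; that takes the difference from +1.1 kcal/mol to +1.6 kcal/mol: a change of 0.5 kcal/mol.

Within the class (60 counted pairs from 45 reactions), one reaction energy shifts by 4.3 kcal/mol and a pair's difference by 0.4 kcal/mol (median sizes); in eight pairs out of ten the difference changes by 1.3 kcal/mol at most; a lower member can be named in electronic energy in 39 pairs: in the zero-point-corrected energy the same member is lower in 39, the other in none, and the call is too close in none; this pair was itself counted.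

On a further pair from this class, carry the difference in electronic energy over unchanged; eight times out of ten the difference in the zero-point-corrected energy lies within 1.3 kcal/mol of that; in 39 of the 39 ranked pairs the lower member stays the same; single reaction energies are shifted at least twice as much, 4.3 kcal/mol against 0.4 kcal/mol in the median; the accuracy of the harmonic treatment is not what these counts test.

The rule, applied to this pair, misses by 0.5 kcal/mol, within the 1.3 kcal/mol allowed; the trifluoromethyl member stays the lower member, in electronic energy and in the zero-point-corrected energy.

How often such an estimate holds was counted on some computed cases of the class; for further cases it may hold less often.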